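In `CC[C:3]#[N+:8][CH2-:7]` three atoms in a row carry the reacting ends. C7 is a methylene end with a formal negative charge, N8 in the middle has a formal positive charge, and C3 at the far end bears an ethyl group and is triply bonded to N8. The partner `FC(F)(F)[C:2]1=[CH:9]CCC1` is a five-membered ring with one double bond. C2 and C9 are the two carbons of that double bond. C2 bears the trifluoromethyl group and C9 bears one hydrogen, and each is also bonded to a methylene of the ring.

Which bonds can form between these two molecules? Each end of the three-atom unit can reach either carbon of the double bond, and this gives a fork with two bonds forming on each branch. One branch is drawn as `CC[C:3]#[N+:8][CH2-:7].FC(F)(F)[C:2]1=[CH:9]CCC1>>CC[C:3]1=[N:8][CH2:7][C@@:2]2(C(F)(F)F)CCC[C@@H:9]12`. Here C3-C9 forms and C7-C2 forms. C2 ends up bonded to C7, a carbon that bears no substituent, and this branch is the trifluoromethyl-bearing carbon at unsubstituted carbon path. The other branch is drawn as `CC[C:3]#[N+:8][CH2-:7].FC(F)(F)[C:2]1=[CH:9]CCC1>>CC[C:3]1=[N:8][CH2:7][C@H:9]2CCC[C@@:2]12C(F)(F)F`. Here C3-C2 forms and C7-C9 forms. C2 ends up bonded to C3, the carbon that bears the ethyl group, and this branch is the trifluoromethyl-bearing carbon at substituted carbon path. On both branches the double bond between C2 and C9 drops to a single bond, and the triple bond between C3 and N8 drops to a double bond.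

What should the structures alone decide? The forecaster reasoned that C7 would be the nucleophilic end of the three-atom unit and that C3 would be better suited to accept electrons, which is probably mistaken, as the nucleophilic end of such a nitrile ylide is usually the nitrile carbon, here C3. The forecaster reasoned that the trifluoromethyl group would polarize the double bond and that C9 would become the electron-poor site. The forecaster thought that C2 would be shielded by that group. The forecaster expected that the path joining C7 to C9 and C3 to C2 would have the lower barrier.

What follows is electronic energy at ωB97M-V/def2-TZVP on geometries from B3LYP-D3(BJ)/def2-SVP in the gas phase, with each barrier counted from the separated molecules, wherever nothing else is named. On the two barriers, the blind forecast that the trifluoromethyl-bearing carbon at substituted carbon path would have the lower barrier does not hold: the barrier in electronic energy above the separated molecules at ωB97M-V/def2-TZVP//B3LYP-D3(BJ)/def2-SVP in the gas phase on the trifluoromethyl-bearing carbon at unsubstituted carbon path, 2.5 kcal/mol, and that on the trifluoromethyl-bearing carbon at substituted carbon path, 2.2 kcal/mol, are about the same.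

How far apart do the two transition states stand? The barrier in electronic energy above the separated molecules at ωB97M-V/def2-TZVP//B3LYP-D3(BJ)/def2-SVP in the gas phase of the trifluoromethyl-bearing carbon at substituted carbon path and that of the trifluoromethyl-bearing carbon at unsubstituted carbon path lie 0.3 kcal/mol apart, which counts as about the same. The trifluoromethyl-bearing carbon at substituted carbon path and the trifluoromethyl-bearing carbon at unsubstituted carbon path lie too close to name a winner.

What do the two saddle points look like? Charges are IAO charges and bond orders are Wiberg bond orders in the IAO basis, at B3LYP-D3(BJ)/def2-SVP. In the calculation, the transition state is early in both paths. The forming bonds of one branch show a synchronicity of 0.88 at the transition state of the trifluoromethyl-bearing carbon at unsubstituted carbon path, and those of the other show a synchronicity of 0.93 at the transition state of the trifluoromethyl-bearing carbon at substituted carbon path. Bond by bond, C7-C9 and C3-C2 are about equally far along at the transition state of the trifluoromethyl-bearing carbon at substituted carbon path. Set side by side, the two paths are about the same in the mean share of their change in bond order that the two forming bonds have made, the charge on C3 and the charge on C7, all at the transition state.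

The two carbons of the double bond remain to be read. The branch that joins C2 to C7 has -0.13 e on C9 at the transition state of the trifluoromethyl-bearing carbon at unsubstituted carbon path beside -0.11 e on C2. The branch that joins C2 to C3 has -0.08 e on C2 at the transition state of the trifluoromethyl-bearing carbon at substituted carbon path beside -0.15 e on C9.

Past the saddle points lie the two ring-fused products, `CCC1=NC[C@@]2(C(F)(F)F)CCC[C@@H]12` and `CCC1=NC[C@H]2CCC[C@@]12C(F)(F)F`. For these two products, the calculation finds that the reaction energy in electronic energy between the separate, relaxed molecules of the two sides at ωB97M-V/def2-TZVP//B3LYP-D3(BJ)/def2-SVP in the gas phase on the trifluoromethyl-bearing carbon at unsubstituted carbon path, -82.1 kcal/mol, is lower than that on the trifluoromethyl-bearing carbon at substituted carbon path, -80.7 kcal/mol.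

One comparison remains, the same pair of barriers taken from the optimisation of the structures: the barrier in electronic energy above the separated molecules at B3LYP-D3(BJ)/def2-SVP in the gas phase on the trifluoromethyl-bearing carbon at unsubstituted carbon path, -1.0 kcal/mol, and that on the trifluoromethyl-bearing carbon at substituted carbon path, -1.6 kcal/mol, are about the same.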